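The tert-butoxy member is drawn as `CC(C)(C)O[C@H:6]1[CH:2]=[CH:4][CH2:3]1>>CC(C)(C)O/[CH:6]=[CH:2]/[CH:4]=[CH2:3]`, and the phenoxy member as `c1ccc(O[C@@H:6]2[CH:2]=[CH:4][CH2:3]2)cc1>>c1ccc(O/[CH:6]=[CH:2]/[CH:4]=[CH2:3])cc1`. As drawn, from left to right, either reaction is an electrocyclic ring opening of a cyclobutene.

The two structures differ at one place: the group on C6 is a tert-butoxy group in the tert-butoxy member and a phenoxy group in the phenoxy member. In each, an oxygen atom is joined directly to C6; this oxygen carries a tertiary carbon with three methyl groups in the tert-butoxy member and a phenyl ring in the phenoxy member. Each reactant has a four-membered ring of C6, C2, C4 and C3, with the ring double bond between C2 and C4 and a methylene carbon at C3. In both reactions, the one bond that breaks is C6-C3. C6-C2 rises to a double bond. C4-C3 rises to a double bond. C2-C4 drops to a single bond. The changed group sits directly on C6, an atom of the breaking bond. Each product is an open-chain diene whose carbon chain runs C6, C2, C4, C3, with a methylene end at C3 and the oxygen and its group still on C6.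

All barriers here are electronic energies from one level, B3LYP-D3(BJ)/def2-SVP; which barrier is the lower is said only for gaps over 1.0 kcal/mol; one set of geometries, from the gas phase, serves both media; a barrier means, for both members, the height above the reactant at its lowest located minimum. The tert-butoxy member's barrier stands at 23.4 kcal/mol and the phenoxy member's at 27.0 kcal/mol in the gas phase; the gap is 3.6 kcal/mol, and the lower barrier is the tert-butoxy member's. In a conductor-like polarizable continuum model of toluene one finds a barrier of 23.3 kcal/mol for the tert-butoxy member and of 27.4 kcal/mol for the phenoxy member; the gap is 4.1 kcal/mol, and the lower barrier is the tert-butoxy member's. The change from the gas phase to the conductor-like model of toluene moves the tert-butoxy member's barrier by -0.1 kcal/mol and the phenoxy member's by +0.4 kcal/mol; the gap, the phenoxy member's barrier less the tert-butoxy member's, goes from +3.6 kcal/mol to +4.1 kcal/mol: a move of 0.5 kcal/mol. Over 177 counted pairs, made of 120 reactions of this class, the sizes of the moves have these medians: 0.1 kcal/mol for a barrier, 0.1 kcal/mol for a gap; for eight of ten gaps the move is 0.2 kcal/mol or less; where the gap is called in the gas phase, in 110 pairs, the order holds in the conductor-like model of toluene in 108, turns in none and is too close to call in 2; this pair is one of those counted. Turning to a further pair of the class, the gap in the gas phase carries over to the conductor-like model of toluene as it is, within 0.2 kcal/mol in eight cases of ten; a single barrier moves no further here than a gap: 0.1 kcal/mol in the median against 0.1 kcal/mol; these numbers are on the change of medium alone, not on how true the continuum model is. Worked on this pair: a move of 0.5 kcal/mol, beyond the allowance of 0.2 kcal/mol; the order of the two holds, with the tert-butoxy member the lower in the gas phase as in the conductor-like model of toluene.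

How often such an estimate holds was counted on some computed cases of the class; for further cases it may hold less often.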